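Start with what the forecaster could see: two drawn molecules and the bonds that change between them, with no number from the calculation in view. The reaction as drawn is `c1ccc([N+:9](=[CH2:4])[O-:1])cc1.C[C:5](C(F)(F)F)=[CH2:3]>>C[C@:5]1(C(F)(F)F)[CH2:4][N:9](c2ccccc2)[O:1][CH2:3]1`. As drawn, from left to right, this step is a 1,3-dipolar cycloaddition of a nitrone to an alkene. Partner A is `[CH2:4]=[N+:9]([O-:1])c1ccccc1`, which bears O1, C4 and N9, and partner B is `[CH2:3]=[C:5](C)C(F)(F)F`, which bears C3 and C5.

In partner A, N9 carries the phenyl ring and O1, and it is double-bonded to C4, a bare methylene end. In partner B, C5 carries a methyl group and a trifluoromethyl group, while C3 is a bare methylene end. Two bonds form, C4-C5 and O1-C3, and they close a five-membered ring holding C3, C4, C5, N9 and O1. C4-N9 drops to a single bond, and C5-C3 drops to a single bond.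

The forecaster reasoned that the trifluoromethyl group should pull electron density out of partner B, and that O1 should be the more electron-rich end of partner A. It reasoned that O1 should engage the open C3 preferentially. The forecaster thought that the two groups on C5 should hold back the approach of C4. The forecaster expected O1-C3 to be the clearly shorter of the two forming bonds at the transition state, with C4-C5 stretched out. For the barrier, the forecaster judged that the bare C4 should keep partner A reactive. It judged that the phenyl ring should do little to disturb this, and that the quaternary centre forming at C5 should push the barrier up slightly. The forecaster concluded that the forming bonds should still be long and the ring only partly closed at the transition state, and it concluded that this point should sit central on the path.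

Now the optimised structure. The path runs in one stage, and the saddle point on it has a single imaginary frequency of 361i cm-1. The new carbon-carbon contact there comes to C4-C5 measuring 2.23 Å at the transition state. The forecast of 2.35 Å for C4-C5 came out 0.12 Å too long, which counts as a hit. On the oxygen side the same structure has O1-C3 measuring 2.10 Å. The forecast of 2.05 Å for O1-C3 came out 0.05 Å too short, which counts as a hit. Once the ring has closed, the calculation has C4-C5 measuring 1.56 Å at the product end of the path and O1-C3 measuring 1.43 Å. C4-C5 makes up 60% of the stretching of the two forming bonds in the imaginary mode, and O1-C3 makes up 40% of the stretching of the two forming bonds in the imaginary mode.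

Next come the bond orders and the charges. The charges are IAO charges and the bond orders are of Wiberg's kind, in the IAO basis, at B3LYP-D3(BJ)/def2-SVP. The bond order of C4-C5 at the transition state, 0.34, and that of O1-C3, 0.35, are about the same. The bonds of the old framework stand at a C4-N9 bond order of 1.36 at the transition state, a C5-C3 bond order of 1.50 and an N9-O1 bond order of 1.21. Between the two partners, partner A has given up 0.03 e of charge at the transition state, and partner B has taken up 0.03 e of charge at the transition state.

How far along the road to the ring is the saddle point? O1-C3 and C4-C5 are about equally far along at the transition state, and the two forming bonds have made 36% of their change in bond order on average at the transition state. The blind forecast that the transition state would be central does not hold: the saddle point is early.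

The remaining question is the energy. What follows is electronic energy at ωB97M-V/def2-TZVP on geometries from B3LYP-D3(BJ)/def2-SVP in the gas phase, with each barrier counted from the complex of the two partners, wherever nothing else is named. The step from end to end comes to a -33.1 kcal/mol reaction energy between the minima at the two ends of the path, in electronic energy at ωB97M-V/def2-TZVP//B3LYP-D3(BJ)/def2-SVP in the gas phase. For the climb to the saddle point, the barrier in electronic energy above the complex of the two partners in the gas phase, always with the saddle point and the minima on both sides as optimised at B3LYP-D3(BJ)/def2-SVP, comes to 11.0 kcal/mol at B3LYP-D3(BJ)/def2-SVP, 10.7 kcal/mol at B3LYP-D3(BJ)/6-31G(d), 15.5 kcal/mol at M06-2X/def2-TZVP, 9.0 kcal/mol at PBE0-D3(BJ)/def2-SVP and 14.7 kcal/mol at ωB97M-V/def2-TZVP. The blind forecast of 16.0 kcal/mol for the barrier in electronic energy above the complex of the two partners at ωB97M-V/def2-TZVP//B3LYP-D3(BJ)/def2-SVP in the gas phase came out 1.3 kcal/mol too high, which counts as a hit.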